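Let me read the structures: `CC/[CH:3]=[N+:6](/C)[O-:4].C[C:7](CC#N)=[CH2:9]>>CC[C@@H:3]1[N:6](C)[O:4][CH2:9][C@@:7]1(C)CC#N`. On the left, C3 carries an ethyl group and a hydrogen, and it is double-bonded to N6. N6 carries a methyl group and O4. N6 holds the formal positive charge and O4 the formal negative one. In the alkene, C7 carries a methyl group and a cyanomethyl group, and C9 is a methylene end. On the right, C3 is bonded to C7 and O4 is bonded to C9. So two bonds form, C3-C7 and O4-C9. C3-N6 drops to a single bond, and C7-C9 drops to a single bond.

The step drawn here, read from left to right, is a 1,3-dipolar cycloaddition of a nitrone to an alkene.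

Now I fix the structures I am working with. The saddle point and the minima on both sides were optimised at B3LYP-D3(BJ)/def2-SVP in the gas phase. Every other level is a single point on those geometries. At the saddle point the reacting atoms form a ring of five atoms, and the shape is exo.

What is open? How high is the barrier at the geometry's own level? What does each other level do to it? And how far does the reaction energy differ from level to level?

I settle the convention here: unless something else is named, barriers are counted from the separated molecules and given in electronic energy, in the gas phase, at B3LYP-D3(BJ)/def2-SVP.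

I begin with the level where the basis set alone changes. Going from B3LYP-D3(BJ)/def2-SVP to B3LYP-D3(BJ)/6-31G(d)//B3LYP-D3(BJ)/def2-SVP, in electronic energy in the gas phase, moves the barrier, counted from the separated molecules, by 0.5 kcal/mol: the two values count as about the same.

Now I take another functional, in two basis sets, one after the other. Going from B3LYP-D3(BJ)/def2-SVP to M06-2X/6-311+G(d,p)//B3LYP-D3(BJ)/def2-SVP, in electronic energy in the gas phase, raises the barrier, counted from the separated molecules, by 4.1 kcal/mol. I keep that functional and turn to its second basis set. Going from B3LYP-D3(BJ)/def2-SVP to M06-2X/def2-TZVP//B3LYP-D3(BJ)/def2-SVP, in electronic energy in the gas phase, raises the barrier, counted from the separated molecules, by 6.7 kcal/mol.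

Another functional comes next. Going from B3LYP-D3(BJ)/def2-SVP to PBE0-D3(BJ)/def2-TZVP//B3LYP-D3(BJ)/def2-SVP, in electronic energy in the gas phase, raises the barrier, counted from the separated molecules, by 3.8 kcal/mol.

One level remains. Going from B3LYP-D3(BJ)/def2-SVP to ωB97X-D/def2-TZVP//B3LYP-D3(BJ)/def2-SVP, in electronic energy in the gas phase, raises the barrier, counted from the separated molecules, by 7.5 kcal/mol.

Those are the shifts. Now I want the barriers themselves, in the same order of levels. Keeping the structures of the saddle point and of the minima on both sides as B3LYP-D3(BJ)/def2-SVP gave them, the barrier in electronic energy above the separated molecules in the gas phase is 12.3 kcal/mol at B3LYP-D3(BJ)/def2-SVP, 11.8 kcal/mol at B3LYP-D3(BJ)/6-31G(d), 16.4 kcal/mol at M06-2X/6-311+G(d,p), 19.0 kcal/mol at M06-2X/def2-TZVP, 16.1 kcal/mol at PBE0-D3(BJ)/def2-TZVP and 19.8 kcal/mol at ωB97X-D/def2-TZVP.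

I turn to the reaction energies and keep the same order. The calculation gives a reaction energy that comes to -26.5 kcal/mol in electronic energy between the separate, relaxed molecules of the two sides at B3LYP-D3(BJ)/def2-SVP in the gas phase. Next comes a reaction energy that comes to -27.9 kcal/mol in electronic energy between the separate, relaxed molecules of the two sides at B3LYP-D3(BJ)/6-31G(d)//B3LYP-D3(BJ)/def2-SVP in the gas phase. Then I have a reaction energy that comes to -31.2 kcal/mol in electronic energy between the separate, relaxed molecules of the two sides at M06-2X/6-311+G(d,p)//B3LYP-D3(BJ)/def2-SVP in the gas phase, and beside it a reaction energy that comes to -28.5 kcal/mol in electronic energy between the separate, relaxed molecules of the two sides at M06-2X/def2-TZVP//B3LYP-D3(BJ)/def2-SVP in the gas phase. I close with a reaction energy that comes to -27.7 kcal/mol in electronic energy between the separate, relaxed molecules of the two sides at PBE0-D3(BJ)/def2-TZVP//B3LYP-D3(BJ)/def2-SVP in the gas phase, and with a reaction energy that comes to -27.0 kcal/mol in electronic energy between the separate, relaxed molecules of the two sides at ωB97X-D/def2-TZVP//B3LYP-D3(BJ)/def2-SVP in the gas phase.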